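Exam question: for the step drawn below, which bonds change, in what order do they change, where does the transition state lie and how high is the barrier?

Answer: the reactant end of the path holds `C[c:3]1[n:4][n:7](-c2cccc(C3OCCO3)c2)[c:6](=O)[o:9]1`. Its five-membered ring runs C3, N4, N7, C6, O9 and back to C3. C3 bears a methyl group, C6 bears an exocyclic carbonyl oxygen, and N7 bears a benzene ring, which in turn carries a dioxolane ring in the meta position. The whole step as drawn, with the reacting atoms labelled, is `C[c:3]1[n:4][n:7](-c2cccc(C3OCCO3)c2)[c:6](=O)[o:9]1>>C[C:3]#[N+:4][N-:7]c1cccc(C2OCCO2)c1.O=[C:6]=[O:9]`.

The step drawn here, read from left to right, is a loss of carbon dioxide from a 1,3,4-oxadiazol-2(3H)-one to a nitrile imine.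

Reading the two sides against each other, two ring bonds break, C3-O9 and N7-C6. The ring opens at both places and its five atoms part into two fragments: C6 and O9 leave with the exocyclic oxygen as `O=C=O`, while C3, N4 and N7 stay with the methyl group and the benzene ring in `C[C:3]#[N+:4][N-:7]c1cccc(C2OCCO2)c1`. That fragment is drawn with a triple bond between C3 and N4, a positive formal charge on N4 and a negative formal charge on N7. The dioxolane ring and the benzene ring are drawn alike on both sides.

The path itself now has to answer what the drawing leaves open. Energies are given in electronic energy at B3LYP-D3(BJ)/def2-SVP in the gas phase, unless something else is named, and a barrier is counted from the minimum at the reactant end of the path. By bond order is meant the Wiberg bond order in the IAO basis, by charge the IAO charge.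

The two bonds to watch are C3-O9 and N7-C6: 3% into the stretch of the path in which the bonds change, the electronic energy at B3LYP-D3(BJ)/def2-SVP in the gas phase stands at 10.2 kcal/mol above the minimum at the reactant end of the path; C3-O9 is 1.50 Å long (bond order 0.95), N7-C6 is 1.41 Å long (1.07).

Does the ring give way at both bonds together, or one after the other? Along the path N7-C6 lags behind C3-O9. In the calculation, C3-O9 is half changed at 30% of the stretch of the path in which the bonds change, and N7-C6 is half changed at 53% of that stretch.

Where does the transition state lie? The transition state lies at 55% of that stretch. How far have the bond changes come by then? Judged by how far the bond changes have come, the transition state is late. Which of the two breaking bonds has moved further at that point? C3-O9 is further along than N7-C6 at the transition state.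

How high is that transition state? The calculation finds a barrier in electronic energy above the minimum at the reactant end of the path at B3LYP-D3(BJ)/def2-SVP in the gas phase that comes to 53.6 kcal/mol. Beside it stands a barrier in electronic energy above the minimum at the reactant end of the path at ωB97M-V/def2-TZVP//B3LYP-D3(BJ)/def2-SVP in the gas phase that comes to 58.8 kcal/mol.

Beyond the transition state, C3-O9 and N7-C6 are read once again: 75% into the stretch of the path in which the bonds change, the electronic energy at B3LYP-D3(BJ)/def2-SVP in the gas phase stands at 50.5 kcal/mol above the minimum at the reactant end of the path; C3-O9 is 2.54 Å long (bond order 0.04), N7-C6 is 1.98 Å long (0.30).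

At 75% of that stretch the path is not yet at its end: the energy there lies 12.9 kcal/mol above the minimum at the product end of the path. The step carries a 37.6 kcal/mol reaction energy in electronic energy between the minima at the two ends of the path at B3LYP-D3(BJ)/def2-SVP in the gas phase.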